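`CC[C:4](=[CH2:3])[CH2:7][B-:6](F)(F)[N+:1](C)=[CH2:8]>>CC[C:4]([CH2:3][CH2:8][N:1](C)[B:6](F)F)=[CH2:7]`

`C[N+:1]([B-:6](F)(F)[CH2:7][C:4](c1cccc(C#N)c1)=[CH2:3])=[CH2:8]>>C[N:1]([B:6](F)F)[CH2:8][CH2:3][C:4](c1cccc(C#N)c1)=[CH2:7]`

The two reactions drawn here belong to one class: read from left to right, each is a transfer of the allyl group from boron to the imine carbon within the adduct of an allylborane with an imine, over a ring of six, giving an aminoborane.

The ethyl member and the 3-cyanophenyl member share one reacting framework. In each reactant, N1 carries a methyl group and a double bond to the methylene carbon C8, and it bears a formal positive charge. N1 is also bonded to B6, which bears a formal negative charge and two fluorine atoms. The fourth bond at B6 goes to the methylene carbon C7, and C7 is attached to C4, which is joined by a double bond to the terminal methylene carbon C3. In both reactions, the new bond C3-C8 forms and C7-B6 breaks. C3-C4 drops to a single bond, C4-C7 rises to a double bond, and N1-C8 drops to a single bond. The one group that differs stands on C4: an ethyl group in the ethyl member, and in the 3-cyanophenyl member a phenyl ring bonded to C4 through one ring carbon, with the cyano group at the meta position of that ring. C4 is neither end of the bond that forms nor of the bond that breaks; it is the atom next to C3 and next to C7. Each product is a neutral aminoborane: N1 carries the methyl group, B6 and C8; B6 holds its two fluorine atoms and N1; C8 is linked through C3 to C4; and C7 is a terminal methylene carbon double-bonded to C4.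

Either member's barrier starts from the reactant at its lowest located minimum; both levels use one set of geometries, optimised at B3LYP-D3(BJ)/def2-SVP; a gap is called only where it is larger than 1.0 kcal/mol; the barriers are given in electronic energy, in the gas phase. At B3LYP-D3(BJ)/def2-SVP the barrier is 3.7 kcal/mol for the ethyl member and 4.7 kcal/mol for the 3-cyanophenyl member: 1.0 kcal/mol apart, and so too close to call. The ethyl member's barrier stands at 6.5 kcal/mol and the 3-cyanophenyl member's at 8.9 kcal/mol at ωB97M-V/def2-TZVP: the two lie 2.4 kcal/mol apart, and the ethyl member has the lower barrier. The barriers move by +2.8 kcal/mol for the ethyl member and by +4.2 kcal/mol for the 3-cyanophenyl member between B3LYP-D3(BJ)/def2-SVP and ωB97M-V/def2-TZVP; taken as the 3-cyanophenyl member's barrier less the ethyl member's, the gap is +1.0 kcal/mol at B3LYP-D3(BJ)/def2-SVP and +2.4 kcal/mol at ωB97M-V/def2-TZVP, a move of 1.4 kcal/mol. Taking the counted pairs of the class together, 182 pairs of 134 reactions, the same change of level moves a barrier by 4.0 kcal/mol in the median and a pair's gap by 0.5 kcal/mol, sizes without sign; eight of ten gaps move by 0.9 kcal/mol or less; the order that is called at B3LYP-D3(BJ)/def2-SVP, in 117 pairs, stands at ωB97M-V/def2-TZVP in 112, is turned round in none and is too close to call in 5; the class's count takes in this pair too. Turning to a further pair of the class, take the gap at B3LYP-D3(BJ)/def2-SVP as the estimate of the gap at ωB97M-V/def2-TZVP, usually to within 0.9 kcal/mol; against a gap's 0.5 kcal/mol, a barrier's own median move is 4.0 kcal/mol: twice as much or more; none of these numbers says how accurate either level is. The gap of this pair moves by 1.4 kcal/mol, which lies beyond the 0.9 kcal/mol that covers eight cases of ten; at B3LYP-D3(BJ)/def2-SVP the two are too close to call; at ωB97M-V/def2-TZVP the ethyl member has the lower barrier.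

How often such an estimate holds was counted on some computed cases of the class; for further cases it may hold less often.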